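Which groups sit on the atoms that react? The step as drawn is `C[C:9]1=[CH:7][CH2:6][C@H:1]1C>>C/[C:9]([CH:7]=[CH2:6])=[CH:1]/C`. On the left, C9 carries a methyl group and C1 carries a methyl group as well. C7 carries one hydrogen and C6 carries two, with no other group on either. C1 is the stereocentre of the molecule: around it stand a hydrogen, a methyl group, C6 and C9.

What is the molecule on the left? In `C[C:9]1=[CH:7][CH2:6][C@H:1]1C` four carbon atoms make up a ring, joined in the order C9, C7, C6, C1 and back to C9. The ring holds one double bond, C7-C9, and the other three ring bonds are drawn single. The two methyl groups stand outside the ring on neighbouring carbons.

And the molecule on the right? `[CH2:6]=[CH:7]/[C:9](C)=[CH:1]\C` has no ring. It is an open chain running C6, C7, C9, C1, with double bonds at C6-C7 and C9-C1 and a single bond, C7-C9, between them. C6 is now a methylene end bearing hydrogen alone. C9 still bears its methyl group, and C1 still bears its own. As drawn, these two methyl groups stand on opposite sides of the C9-C1 double bond.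

What kind of step joins the two structures?

The step drawn here, read from left to right, is an electrocyclic ring opening of a cyclobutene.

Which bonds change, and between which atoms? C6-C1 breaks. No new bond appears between atoms that were unbonded on the left. C6-C7 rises to a double bond, C9-C1 rises to a double bond, and C7-C9 drops to a single bond. Each of the four ring bonds therefore takes part.

What does each bond carry at its ends? The breaking bond C6-C1 joins a methylene carbon to a carbon with a methyl group. The bond C9-C1 has a methyl group at each of its ends. The bond C6-C7 has hydrogen alone on both of its carbons. The bond C7-C9 joins a carbon with one hydrogen to a carbon with a methyl group.

Energies are electronic, at B3LYP-D3(BJ)/def2-SVP in the gas phase, counted from the minimum at the reactant end of the path; how far a bond has come means the share made of its change in Wiberg bond order between the path's two ends. The step has a barrier of 40.6 kcal/mol and a reaction energy of -5.9 kcal/mol. The saddle point has C6-C1 at 2.20 Å (bond order 0.58).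

The breaking bond has come 45% of its way at the saddle point; the 210 steps of its class computed alike show a median of 45%, eight of ten between 41% and 49%: this step lies inside that span. Of these steps the half with a reaction energy of -9.5 kcal/mol or under has its saddle points at a median of 46%, the other half at 43%: 3 points apart, the more downhill half the further along, but step by step no tie bears it out (a correlation of +0.08 between reaction energy and progress): in this class the two halves do not part clearly; this step is of the less downhill half. Beside two other classes computed alike, from the most downhill on, each with its median reaction energy and the median of how far the bonds have come at its saddle points: 196 steps of the kind a retro-Diels-Alder loss of dinitrogen from the bicyclic adduct of an azine and an alkene: -35.2 kcal/mol, 39%; 614 steps of the kind a hetero-Diels-Alder reaction of a diene with a heterodienophile: -15.4 kcal/mol, 43%; this step's own class, 210 steps: -9.5 kcal/mol, 45%. Within 4 points of the median of this step's class: there lie eight of ten or more of its steps, and so much a next step of the class has to allow for.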